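The forecaster could see the two drawn structures, the list of bonds that change, and the level and medium; it saw no number of the calculation. The reactant is `C[C:8](C)=[N:7][CH:4](C)[N:1](C)C` and the product is `C[C:8](C)(/[N:7]=[CH:4]/C)[N:1](C)C`. In the reactant the dimethylamino nitrogen N1 is bonded to C4, a carbon that also bears one methyl group, one hydrogen and the imine nitrogen N7. N7 is doubly bonded to C8, which bears two methyl groups. In the product N1 is bonded to C8 and the double bond lies between N7 and C4. Set side by side, the two pictures say that N1-C8 forms and that C4-N1 breaks. C8-N7 drops to a single bond. C4-N7 rises to a double bond. The reacting atoms N1, C4, N7 and C8 form a ring of four atoms at the transition state.

The forecaster pictured N1 bridging C4 and C8 in this four-membered ring. It reasoned that the three-atom framework would carry a delocalised positive charge while N1 would take on negative charge. The forecaster judged that such an arrangement should be costly in the gas phase, so the barrier was expected to be high. It thought that the lone pairs and the methyl groups should keep the barrier below the cost of a full heterolysis. The forecaster reasoned that the two sides should lie close in energy, and that the bridging arrangement should be symmetric. The forecaster concluded that the transition state should be central. Both partial bonds were expected to be strongly stretched. The forecaster thought that the forming bond to the doubly methylated C8 should be marginally the longer of the two.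

Next comes what the calculation gives for the geometry of the saddle point, which shows 1.68 Å for N1-C8 and 1.69 Å for C4-N1 at the transition state. For the electronic picture, charges are IAO charges and bond orders are Wiberg bond orders in the IAO basis, at B3LYP-D3(BJ)/def2-SVP on the data set's geometries. The calculation gives an N1-C8 bond order of 0.75 at the transition state and a C4-N1 bond order of 0.70. On the share of each change: N1-C8 stands at 76% of its change in bond order, and C4-N1 stands at 29% of its change in bond order. For the pair, on average the two forming and breaking bonds stand at 52% of their change in bond order. The calculation assigns N1 with a charge of -0.08 e, beside C8 with a charge of 0.28 e and C4 with a charge of 0.16 e.

The remaining question is how high the saddle point stands. On the convention for the energies: what follows is electronic energy at B3LYP-D3/TZVP in the gas phase wherever nothing else is named, with each barrier counted from the reactant as the data set optimised it on its own. The RGD1 data set reports no path followed from this saddle point at a DFT level; it assigned the saddle point to this reaction with a trained classifier; the energies, at B3LYP-D3/TZVP, are the set's own, and the bond orders and charges are ours, at B3LYP-D3(BJ)/def2-SVP on the set's geometries. The calculation gives a barrier in electronic energy at B3LYP-D3/TZVP in the gas phase (above the reactant as the data set optimised it on its own) that comes to 52.7 kcal/mol. For the two sides it gives a reaction energy in electronic energy at B3LYP-D3/TZVP in the gas phase (between the molecules of the two sides, each as the data set optimised it on its own) that comes to 2.4 kcal/mol. The way back has a reverse barrier of 50.3 kcal/mol in electronic energy at B3LYP-D3/TZVP in the gas phase (above the product as the data set optimised it on its own).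

On the barrier: the blind forecast of 38.0 kcal/mol for the barrier in electronic energy at B3LYP-D3/TZVP in the gas phase (above the reactant as the data set optimised it on its own) was 14.7 kcal/mol too low. On the position of the saddle point: the blind forecast that the transition state would be central holds: the saddle point is central. On the forming bond: the blind forecast of 2.10 Å for N1-C8 at the transition state was 0.42 Å too long. On the breaking bond: the forecast of 2.05 Å for C4-N1 was 0.36 Å too long.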